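`C=CC[N+:6](=[CH2:1])[O-:2].COC[CH:7]=[CH2:8]`

Let us begin with what the board shows. Both reactions start from the same nitrone, `C=CC[N+:6](=[CH2:1])[O-:2]`, with an allyl group on N6, a methylene end at C1 and the oxygen O2. Its partner carries a double bond between C7 and C8. C8 is a bare methylene end, and C7 bears the one group we change: methoxymethyl in `[CH2:8]=[CH:7]COC`, cyclopropyl in `[CH2:8]=[CH:7]C1CC1`. C1-C7 forms, O2-C8 forms, and a ring of five atoms closes. So the changed group stands directly on an atom that gains a bond.

From the structures alone, a forecaster expected the cyclopropyl group to conjugate with the double bond through its bent ring bonds. The forecaster reasoned that this delocalization would lower the barrier at C7. The methoxymethyl group should sit behind a saturated carbon and should offer no conjugative help. Its ether oxygen might even pull mildly on the alkene and slightly deactivate it. The forecaster reasoned that both groups were small and neither strongly polar. The forecaster concluded that the cyclopropyl member would have the lower barrier, and it guessed a size for the gap from those two groups.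

Energies are given in electronic energy at ωB97M-V/def2-TZVP//B3LYP-D3(BJ)/def2-SVP in the gas phase, unless something else is named, and a barrier is counted from the separated molecules. Turning to the order of the two members: the blind forecast that the cyclopropyl member would have the lower barrier does not hold: the barrier in electronic energy above the separated molecules at ωB97M-V/def2-TZVP//B3LYP-D3(BJ)/def2-SVP in the gas phase for the cyclopropyl member, 14.3 kcal/mol, is higher than that for the methoxymethyl member, 11.4 kcal/mol. The blind forecast of 1.5 kcal/mol for the gap by which the cyclopropyl member would lie below the other, both barriers taken in electronic energy above the separated molecules at ωB97M-V/def2-TZVP//B3LYP-D3(BJ)/def2-SVP in the gas phase, came out 4.4 kcal/mol too large. In the calculation, the barrier in electronic energy above the separated molecules at ωB97M-V/def2-TZVP//B3LYP-D3(BJ)/def2-SVP in the gas phase of the methoxymethyl member lies 2.9 kcal/mol below that of the cyclopropyl member.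

We turn now to the transition states, one bond at a time. Bond orders are Wiberg bond orders in the IAO basis and charges are IAO charges, at B3LYP-D3(BJ)/def2-SVP. The bonds to ask about are C1-C7 and O2-C8. C1-C7 and O2-C8 are about equally far along at the transition state of the methoxymethyl member. For the other member, at the transition state of the cyclopropyl member, C1-C7 and O2-C8 are about equally far along.

Now the atom that carries the group: the charge on C7 at the transition state of the methoxymethyl member, -0.20 e, is more negative than that at the transition state of the cyclopropyl member, -0.16 e. Across the remaining measures of the two saddle points, the two members are about the same in the mean share of their change in bond order that the two forming bonds have made, the charge on C1, the charge on O2, the charge on C8 and the synchronicity, all at the transition state.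

Where does the step end? Between the two sides of each reaction, the reaction energy in electronic energy between the separate, relaxed molecules of the two sides at ωB97M-V/def2-TZVP//B3LYP-D3(BJ)/def2-SVP in the gas phase for the methoxymethyl member, -36.1 kcal/mol, is lower than that for the cyclopropyl member, -33.3 kcal/mol.

Another pair of barriers goes on the board: the barrier in electronic energy above the separated molecules at B3LYP-D3(BJ)/def2-SVP in the gas phase for the cyclopropyl member, 9.1 kcal/mol, is higher than that for the methoxymethyl member, 5.3 kcal/mol.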